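Two bonds have to be made and one broken in `CC(C)(c1cccc(Cl)c1)[C:2]#[CH:1].C[S:6][OH:8]>>CC(C)(c1cccc(Cl)c1)[C:2](=[CH2:1])[S@@:6](C)=[O:8]`: C1-H8 forms, C2-S6 forms, and O8-H8 breaks. As drawn, from left to right, this step is a syn addition of a sulfenic acid to an alkyne over five centres, giving the vinyl sulfoxide. The alkyne `[CH:1]#[C:2]C(C)(C)c1cccc(Cl)c1` has its triple bond between C1 and C2. C1 is the terminal carbon and bears one hydrogen of its own. C2 bears no hydrogen; it is bonded to a carbon that carries two methyl groups and a phenyl ring, and that ring has a chlorine meta to the point of attachment. In the partner `C[S:6][OH:8]`, S6 bears a methyl group and O8, and O8 bears H8. H8 passes from O8 to C1, which becomes a methylene end in the product `[CH2:1]=[C:2]([S@@:6](C)=[O:8])C(C)(C)c1cccc(Cl)c1`. The new neighbour of C2 is S6, so each alkyne carbon takes one new partner: hydrogen at the terminal carbon, sulfur at the internal one. In the product, C2 is bonded to C1, S6 and the carbon with the two methyl groups and the aryl ring, and C1-C2 is drawn as a double bond. S6 is bonded to C2, its methyl group and O8, and the sulfur-oxygen bond, drawn single in the acid, is drawn double here. These three different substituents and the lone pair make S6 a stereocentre, drawn with one configuration. Barriers are told in electronic energy, at B3LYP-D3(BJ)/def2-SVP; a solvent model enters by single points alone, on the geometries optimised in the gas phase; as its zero a barrier has the separated molecules. From the gas phase to a conductor-like polarizable continuum model of toluene this step's barrier goes from 3.2 kcal/mol to 5.1 kcal/mol, and the shift is +1.9 kcal/mol. In the class as counted, 338 steps, this change of medium moves the barrier by +1.8 kcal/mol in the median; +1.4 kcal/mol to +2.1 kcal/mol covers eight of ten steps; this step, itself counted, lies within that span. As for a further step of this class, add 1.8 kcal/mol to the value in the gas phase, and the result estimates that step's barrier in the conductor-like model of toluene, plus or minus 0.4 kcal/mol, the span's greatest distance from the median; what the margin covers is the shift's spread among the counted steps, not a model's error. This step's barrier by the rule is 3.2 kcal/mol plus 1.8 kcal/mol, which is 5.0 kcal/mol; the barrier computed in the conductor-like model of toluene is 5.1 kcal/mol; the gap, 0.1 kcal/mol, lies inside the margin; without the 1.8 kcal/mol of the rule the gap is 1.9 kcal/mol.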